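`C/[CH:5]=[CH:4]\C.O=[N+]([O-])c1ccc([C:2](=[O:10])[O:9][OH:8])cc1`

C5-O8, C4-O8 and H8-O10 have to be made, and O8-H8 and O8-O9 have to be broken, in this reaction: `C/[CH:5]=[CH:4]\C.O=[N+]([O-])c1ccc([C:2](=[O:10])[O:9][OH:8])cc1>>C[C@@H:5]1[C@H:4](C)[O:8]1.O=[N+]([O-])c1ccc([C:2]([OH:10])=[O:9])cc1`. The step drawn here, read from left to right, is an epoxidation of an alkene by a peracid (the Prilezhaev reaction).

Reading the drawing from the left, the alkene `C/[CH:5]=[CH:4]\C` has one carbon-carbon double bond, C5-C4, with a methyl group on each of its two carbons. The peracid `[O:10]=[C:2]([O:9][OH:8])c1ccc([N+](=O)[O-])cc1` carries a nitro group on a benzene ring, with C2 joined to the ring carbon opposite it. C2 holds the doubly bonded O10 and the singly bonded O9, and O9 is joined to O8, which carries H8. On the right of the arrow O8 stands in a three-membered ring with C4 and C5, and the former H8 stands on O10. C5-C4 drops to a single bond, C2-O10 drops to a single bond and O9-C2 rises to a double bond. O8 gives up both of its old partners, H8 and O9, and takes on two carbons. Two things are open: where the top of the climb lies, and how the bonds are timed against each other.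

The setting, unless another is named: electronic energy, B3LYP-D3(BJ)/def2-SVP, the gas phase, with a barrier measured from the complex of the two partners. The bond orders are of Wiberg's kind, in the IAO basis.

Keep an eye on O8 and on its distances to C5, C4 and H8, then on O9 and O10. 2% of the way along the stretch of the path in which the bonds change, the electronic energy at B3LYP-D3(BJ)/def2-SVP in the gas phase lies 7.6 kcal/mol above the complex of the two partners; C5-O8 measures 2.44 Å (bond order 0.06), C4-O8 measures 2.44 Å (0.06), H8-O10 measures 1.76 Å (0.09), O8-H8 measures 0.99 Å (0.75), O8-O9 measures 1.50 Å (0.89).

Where on the way of O8 from O9 to the two carbons does the transition state lie? 33% of the stretch of the path in which the bonds change lies before the transition state. For this crossing of O8 from O9 to C5 and C4, the climb is a 14.0 kcal/mol barrier in electronic energy above the complex of the two partners at B3LYP-D3(BJ)/def2-SVP in the gas phase. Beside it, for the same move of O8, stands a 22.2 kcal/mol barrier in electronic energy above the complex of the two partners at ωB97M-V/def2-TZVP//B3LYP-D3(BJ)/def2-SVP in the gas phase.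

How far have C5-O8, C4-O8, H8-O10, O8-H8 and O8-O9 come at the transition state? The several forming and breaking bonds have made 24% of their change in bond order at the transition state, on average: by that measure (under 40% early, over 60% late) it is early; where it lies on the way, in per cent of the stretch, is another measure. How do C4-O8 and C5-O8 stand against each other there? At the transition state, C4-O8 and C5-O8 are about equally far along. And O8-O9 against O8-H8? At the transition state, O8-H8 is less advanced than O8-O9.

Do the bonds change together or one after the other? Along the path C4-O8 and C5-O8 change together, and along the path H8-O10 and O8-H8 change together. How do C5-O8 and O8-O9 each stand against O8-H8 along the path? Along the path O8-H8 lags behind C5-O8, and along the path O8-O9 changes before O8-H8. At what share of the stretch do O8-O9 and O8-H8 reach the middle of their change? O8-O9 reaches half of its change at 38% of the stretch of the path in which the bonds change, and O8-H8 reaches half of its change at 88% of that stretch. The path runs in one stage.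

Now look again at O8, and at H8 on its way to O10. 100% of the way along the stretch of the path in which the bonds change, the electronic energy at B3LYP-D3(BJ)/def2-SVP in the gas phase lies 37.0 kcal/mol below the complex of the two partners; C5-O8 measures 1.55 Å (bond order 0.86), C4-O8 measures 1.54 Å (0.86), H8-O10 measures 1.07 Å (0.66), O8-H8 measures 1.56 Å (0.19), O8-O9 measures 2.34 Å (0.02). The path goes on beyond the point at 100% of that stretch: the energy there is still 25.0 kcal/mol above the minimum at the product end of the path. The step has a reaction energy that comes to -62.0 kcal/mol in electronic energy between the minima at the two ends of the path at B3LYP-D3(BJ)/def2-SVP in the gas phase.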